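Let us start from what is drawn. The diene partner is a five-membered carbocycle, `C[C:5]1=[CH:4]C[CH:2]=[CH:9]1` in the methyl member and `Cl[C:5]1=[CH:4]C[CH:2]=[CH:9]1` in the chloro member, and the other partner in both is the aldehyde `[O:3]=[CH:1]C(F)(F)F`, whose carbonyl carbon C1 carries a trifluoromethyl group. The diene runs C4, C5, C9, C2. The group that we vary sits on C5, an inner carbon of the diene, directly next to the terminus C4. The bond C4-C1 forms and the bond C2-O3 forms, which closes the bicyclic ether `CC1=C[C@@H]2C[C@H]1[C@@H](C(F)(F)F)O2`. The varied group stands next to an atom that gains a bond, on an atom that gains none.

What would one say from the structures alone? The forecaster reasoned that the carbon-carbon bond should run ahead of the carbon-oxygen bond. It reasoned that positive character would then build up along the diene, with the largest share on the substituted carbon. The forecaster expected a methyl group there to steady that charge and to bring the frontier orbitals of the two partners closer. Chlorine, in the forecaster's view, would pull electron density away and would be mildly deactivating at best. The forecaster therefore expected the methyl member to have the lower barrier, by a gap that it guessed to be distinguishable.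

Before any energy goes on the board, our convention: energies are given in electronic energy at ωB97M-V/def2-TZVP//B3LYP-D3(BJ)/def2-SVP in the gas phase, unless something else is named, and a barrier is counted from the separated molecules. On which member sits where, the blind forecast that the methyl member would have the lower barrier holds: the barrier in electronic energy above the separated molecules at ωB97M-V/def2-TZVP//B3LYP-D3(BJ)/def2-SVP in the gas phase for the chloro member, 11.4 kcal/mol, is higher than that for the methyl member, 10.3 kcal/mol. As for the size of the gap, the blind forecast of 2.0 kcal/mol for the gap by which the methyl member would lie below the other, both barriers taken in electronic energy above the separated molecules at ωB97M-V/def2-TZVP//B3LYP-D3(BJ)/def2-SVP in the gas phase, came out 0.9 kcal/mol too large, which counts as a hit. Written from one member to the other, the barrier in electronic energy above the separated molecules at ωB97M-V/def2-TZVP//B3LYP-D3(BJ)/def2-SVP in the gas phase of the chloro member lies 1.1 kcal/mol above that of the methyl member.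

Now we look at each saddle point, both of them exo, with the reacting atoms in a ring of six. A word on terms: by bond order is meant the Wiberg bond order in the IAO basis, by charge the IAO charge, at B3LYP-D3(BJ)/def2-SVP. The group stands beside C4. We ask about C4-C1 and then about C2-O3. In the calculation, at the transition state of the methyl member, C2-O3 is less advanced than C4-C1. Likewise, at the transition state of the chloro member, C4-C1 is further along than C2-O3. Setting the members side by side, the two members are about the same in the share of its change in bond order that C4-C1 has made, the share of its change in bond order that C2-O3 has made, the charge on C4, the charge on C2, the charge on C1 and the charge on O3, all at the transition state.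

Next, where the step ends: the reaction energy in electronic energy between the separate, relaxed molecules of the two sides at ωB97M-V/def2-TZVP//B3LYP-D3(BJ)/def2-SVP in the gas phase for the methyl member, -22.0 kcal/mol, is lower than that for the chloro member, -20.8 kcal/mol.

Finally we go to the level of the geometries themselves, where the barrier in electronic energy above the separated molecules at B3LYP-D3(BJ)/def2-SVP in the gas phase for the methyl member, 5.6 kcal/mol, and that for the chloro member, 6.2 kcal/mol, are about the same.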